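Let us begin with what sits on the reacting atoms in the two molecules on the board. Partner A is `COC(=O)[N:8]=[N+:9]=[N-:4]`, which bears N4, N8 and N9, and partner B is `[CH2:5]=[C:1](C)S(C)(=O)=O`, which bears C1 and C5. N8 carries the ester group and stands at one end of a chain of three nitrogens, with N4 at the other end. N9, in the middle, bears the formal positive charge and N4 the formal negative charge. On the other molecule, C1 carries a methyl group and the sulfonyl group, while C5 is a plain methylene end, joined to C1 by the double bond. Written out in full, with every label in place, the step is `COC(=O)[N:8]=[N+:9]=[N-:4].CS(=O)(=O)[C:1](C)=[CH2:5]>>COC(=O)[N:8]1[N:9]=[N:4][C@@:1](C)(S(C)(=O)=O)[CH2:5]1`. As drawn, from left to right, this step is a 1,3-dipolar cycloaddition of an azide to an alkene.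

Two bonds form, N8-C5 and N4-C1. That links N8, N9, N4, C1 and C5 into a ring of five atoms. C5-C1 drops to a single bond, and N8-N9 drops to a single bond as well.

Before we open the calculation, let us ask what one would expect from these structures. The forecaster reasoned that the ester group and the sulfonyl group would each pull down the frontier orbitals of their own molecule. It thought that neither frontier pairing should be especially favorable. That mismatch, to the forecaster, should fix the height of the barrier. The forecaster argued, mistakenly, that the ester group should make N8 the electrophilic end of its chain, though in an azide that end is the terminal nitrogen, here N4. It reasoned that C5 should be the open end of the double bond, while C1 should be the harder carbon to approach. It expected N8-C5 to be further developed at the transition state than N4-C1. It also expected a short N8-C5 distance and a long N4-C1 distance.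

Now we go to the saddle point, which the calculation locates with a single imaginary frequency of 337i cm-1. Here we read N8-C5 at 2.13 Å and N4-C1 at 2.24 Å at the transition state. The forecast of 2.10 Å for N8-C5 came out 0.03 Å too short, which counts as a hit. For the other forming bond, the forecast of 2.35 Å for N4-C1 came out 0.11 Å too long, which counts as a hit.

How far has each bond come? The bond orders are of Wiberg's kind, in the IAO basis and the charges are IAO charges, at B3LYP-D3(BJ)/def2-SVP. The optimised structure has a bond order of 0.32 for N8-C5 at the transition state and a bond order of 0.30 for N4-C1. The two bonds drawn double in the partners stand at a bond order of 1.55 for C5-C1 and a bond order of 1.39 for N8-N9. The blind forecast that N8-C5 would be further along than N4-C1 at the transition state does not hold: N8-C5 and N4-C1 are about equally far along at the transition state. Along the path N8-C5 and N4-C1 change together, with a synchronicity of 0.96 at the transition state. The path runs in one stage. And where between the two ends do we stand? On average the two forming bonds stand at 32% of their change in bond order at the transition state, and the transition state is early.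

So how high is the climb? The setting, unless another is named: free energy (harmonic, 1 atm), PBE0-D3(BJ)/def2-TZVP//B3LYP-D3(BJ)/def2-SVP, the gas phase, with a barrier measured from the complex of the two partners. The calculation gives a 25.0 kcal/mol barrier above the complex of the two partners, in free energy (harmonic, 1 atm) at PBE0-D3(BJ)/def2-TZVP//B3LYP-D3(BJ)/def2-SVP in the gas phase. On that height, the blind forecast of 26.0 kcal/mol for the barrier in free energy (harmonic, 1 atm) above the complex of the two partners at PBE0-D3(BJ)/def2-TZVP//B3LYP-D3(BJ)/def2-SVP in the gas phase came out 1.0 kcal/mol too high, which counts as a hit.

What does it cost to bend each partner into shape? The electronic distortion energy of partner B at B3LYP-D3(BJ)/def2-SVP in the gas phase, 8.3 kcal/mol, is smaller than that of partner A, 20.2 kcal/mol. The 20.2 kcal/mol of electronic energy to distort partner A, the 8.3 kcal/mol of electronic energy to distort partner B and the electronic interaction energy of -16.2 kcal/mol between them add up to the barrier of 12.3 kcal/mol in electronic energy above the separated molecules at B3LYP-D3(BJ)/def2-SVP in the gas phase.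

Where does the step end? The finished ring of `COC(=O)[N:8]1[CH2:5][C@:1](C)(S(C)(=O)=O)[N:4]=[N:9]1` shows an N8-C5 distance of 1.46 Å at the product end of the path and an N4-C1 distance of 1.48 Å. The path closes with a reaction energy of -19.3 kcal/mol between the minima at the two ends of the path, in free energy (harmonic, 1 atm) at PBE0-D3(BJ)/def2-TZVP//B3LYP-D3(BJ)/def2-SVP in the gas phase.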